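Study notes, reading the drawing before anything else. In `O=c1o[cH:8][cH:9][cH:2][cH:4]1`, C8 carries the ring oxygen and C4 sits next to the carbonyl carbon, with C9 and C2 between them. In `c1csc([CH:7]=[CH2:3])n1`, C7 carries the thiazole ring and C3 is the bare methylene end. This partner has its double bond between those two carbons. The other partner is a six-membered ring holding one oxygen and a carbonyl group.

The step as drawn: `O=c1o[cH:8][cH:9][cH:2][cH:4]1.c1csc([CH:7]=[CH2:3])n1>>O=C1O[C@@H:8]2[CH:9]=[CH:2][C@H:4]1[C@@H:7](c1nccs1)[CH2:3]2`. The step drawn here, read from left to right, is a Diels-Alder reaction of a 2-pyrone with an alkene. C4-C7 and C8-C3 form in the same step, and C7-C3 drops to a single bond. In the drawn bicycle, C8 and C4 are the bridgeheads, and C9 and C2 share the one remaining ring double bond.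

What to expect from these structures? The forecaster reasoned that nothing leaves in this step, so it expected one transition state and one stage. The forecaster thought that the open methylene carbon C3 would be the reactive end of the alkene. It expected C7 to keep its delocalized character for as long as possible. C8-C3 should therefore run ahead, and C4-C7 should still be long at the transition state. The forecaster argued that both partners are electron-poor, so it expected no strong match to lower the barrier. The ring should also have to give up some of its conjugation. The forecaster judged that the transition state would be central.

Before any energy, one convention: unless the sentence names something else, read every energy as electronic energy at B3LYP-D3(BJ)/def2-SVP in the gas phase and every barrier as measured from the complex of the two partners. For the bonds, bond orders are Wiberg bond orders in the IAO basis.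

Now the path, watching C4 with C7 and C8 with C3. Once 1% of the stretch of the path in which the bonds change lies behind, the electronic energy at B3LYP-D3(BJ)/def2-SVP in the gas phase has come to 7.3 kcal/mol above the complex of the two partners; C4-C7 measures 2.86 Å (bond order 0.04), C8-C3 measures 2.52 Å (0.08).

The same two pairs again, at the top of the climb: once 39% of that stretch lies behind, the energy has come to 19.7 kcal/mol; C4-C7 measures 2.56 Å (bond order 0.23), C8-C3 measures 1.96 Å (0.51).

Where does the transition state lie? The blind forecast that the transition state would be central does not hold: judged by how far the bond changes have come at the transition state, 38% on average (under 40% early, over 60% late), the transition state is early; the per cent of the stretch says where it lies on the way, which is another measure.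

Do the bonds change together or one after the other? The blind forecast that the path would run in one stage holds: along the path the bonds change in one stage. On the sequence: the forecast that C8-C3 would change before C4-C7 along the path holds: along the path C8-C3 changes before C4-C7. C8-C3 is half changed at 38% of the stretch of the path in which the bonds change; C4-C7 is half changed at 62% of that stretch.

How high is the climb? The calculation has a 23.3 kcal/mol barrier above the complex of the two partners, in electronic energy at ωB97M-V/def2-TZVP//B3LYP-D3(BJ)/def2-SVP in the gas phase. Beside it stands a 19.7 kcal/mol barrier above the complex of the two partners, in electronic energy at B3LYP-D3(BJ)/def2-SVP in the gas phase. The blind forecast of 22.0 kcal/mol for the barrier in electronic energy above the complex of the two partners at B3LYP-D3(BJ)/def2-SVP in the gas phase lies 2.3 kcal/mol over the calculated value.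

From the point at 39% of the stretch of the path in which the bonds change, the energy has 36.1 kcal/mol yet to fall to the minimum at the product end of the path. Next comes a reaction energy that comes to -16.4 kcal/mol between the minima at the two ends of the path, in electronic energy at B3LYP-D3(BJ)/def2-SVP in the gas phase. This step's reaction energy is better taken from ωB97M-V/def2-TZVP, which on the same geometries gives -23.6 kcal/mol.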